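I look at the drawing: `O=[N+]([O-])/[CH:6]=[CH:4]/[O:3][CH2:8][C:9]#[CH:5]>>O=[N+]([O-])[C@@H:6]([CH:5]=[C:9]=[CH2:8])[CH:4]=[O:3]`. The nitro group sits on C6. C6 carries a double bond to C4. C4 holds O3. O3 leads to the methylene carbon C8. C8 holds the alkyne, with C9 inside and C5 at its terminal end. On the right, C6 bears the nitro group, the aldehyde carbon C4 and the allene end C5.

I fix the bonds. C6-C5 forms. O3-C8 breaks. C4-O3 rises to a double bond, and C6-C4 drops to a single bond. C8-C9 rises to a double bond, and C9-C5 drops to a double bond. The reacting atoms form a ring of six atoms at the transition state: O3, C4, C6, C5, C9 and C8.

As drawn, from left to right, this step is a propargyl Claisen-type [3,3]-sigmatropic rearrangement to an allene.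

How high is the climb? The forecaster reasoned that bending the alkyne toward C6 would cost energy at the transition state. It reasoned that this cost would push the barrier up. The nitro group on C6 and the oxygen on the same vinyl unit should pull the barrier down again. How far downhill is the end point? The forecaster expected the allene to give less stabilization than an ordinary alkene. It thought the lost conjugation of the nitro group with the enol ether would reduce the driving force. It judged that trading a carbon-oxygen single bond and a carbon-carbon triple bond for a carbonyl and an allene would still pay. The forecaster concluded that the reaction would run downhill and that the barrier would reflect that balance.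

Now I need numbers. Energies are given in electronic energy at ωB97M-V/def2-TZVP//B3LYP-D3(BJ)/def2-SVP in the gas phase, unless something else is named, and a barrier is counted from the reactant at its lowest located minimum.

The calculation arrives at a 33.9 kcal/mol barrier in electronic energy above the reactant at its lowest located minimum at ωB97M-V/def2-TZVP//B3LYP-D3(BJ)/def2-SVP in the gas phase. The blind forecast of 29.0 kcal/mol for the barrier in electronic energy above the reactant at its lowest located minimum at ωB97M-V/def2-TZVP//B3LYP-D3(BJ)/def2-SVP in the gas phase was 4.9 kcal/mol too low.

I keep the geometries and change the level. The barrier in electronic energy above the reactant at its lowest located minimum in the gas phase, always with the saddle point and the minima on both sides as optimised at B3LYP-D3(BJ)/def2-SVP, comes to 29.6 kcal/mol at B3LYP-D3(BJ)/def2-SVP, 27.5 kcal/mol at B3LYP-D3(BJ)/6-31G(d), 31.5 kcal/mol at PBE0-D3(BJ)/def2-SVP, 30.4 kcal/mol at PBE0-D3(BJ)/def2-TZVP and 33.9 kcal/mol at ωB97M-V/def2-TZVP.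

Now I set each one against the level that made the geometries. I begin with the same functional and the other basis set. Set against B3LYP-D3(BJ)/def2-SVP, B3LYP-D3(BJ)/6-31G(d)//B3LYP-D3(BJ)/def2-SVP lowers the barrier, counted from the reactant at its lowest located minimum, by 2.1 kcal/mol, both in electronic energy in the gas phase. I move to the other functional. Set against B3LYP-D3(BJ)/def2-SVP, PBE0-D3(BJ)/def2-SVP//B3LYP-D3(BJ)/def2-SVP raises the barrier, counted from the reactant at its lowest located minimum, by 1.9 kcal/mol, both in electronic energy in the gas phase. That functional with its second basis set comes next. Set against B3LYP-D3(BJ)/def2-SVP, PBE0-D3(BJ)/def2-TZVP//B3LYP-D3(BJ)/def2-SVP moves the barrier, counted from the reactant at its lowest located minimum, by 0.8 kcal/mol, which counts as about the same, both in electronic energy in the gas phase.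

The medium is my last variable. I start with acetonitrile. Going from the gas phase to the SMD (solvation model based on density) continuum model of acetonitrile at B3LYP-D3(BJ)/def2-SVP, in electronic energy, moves the barrier, counted from the reactant at its lowest located minimum, by 0.8 kcal/mol, which counts as about the same. I switch to toluene. Going from the gas phase to the SMD (solvation model based on density) continuum model of toluene at B3LYP-D3(BJ)/def2-SVP, in electronic energy, moves the barrier, counted from the reactant at its lowest located minimum, by 0.2 kcal/mol, which counts as about the same. One more case remains. Going from the gas phase to a conductor-like polarizable continuum model of toluene at B3LYP-D3(BJ)/def2-SVP, in electronic energy, moves the barrier, counted from the reactant at its lowest located minimum, by 0.5 kcal/mol, which counts as about the same.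

The path ends at the allene aldehyde. The step has a reaction energy of -16.7 kcal/mol in electronic energy between the minima at the two ends of the path at ωB97M-V/def2-TZVP//B3LYP-D3(BJ)/def2-SVP in the gas phase. It also has a reaction energy of -17.0 kcal/mol in electronic energy between the minima at the two ends of the path at B3LYP-D3(BJ)/def2-SVP in the gas phase. The step shows a reaction energy of -17.5 kcal/mol in electronic energy between the separate, relaxed molecules of the two sides at ωB97M-V/def2-TZVP//B3LYP-D3(BJ)/def2-SVP in the gas phase. The blind forecast of -12.0 kcal/mol for the reaction energy in electronic energy between the separate, relaxed molecules of the two sides at ωB97M-V/def2-TZVP//B3LYP-D3(BJ)/def2-SVP in the gas phase was 5.5 kcal/mol too high.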